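The forecaster had before it the two drawn structures, `[C-:8]#[N+:3][C:1]1(C)CO1` and `C[C:1]1([C:8]#[N:3])CO1`, the list of bonds that change, and the method to be used; it had no energy, no geometry and no bond order from the calculation. What the drawings show is quickly told. C1 is a ring carbon of a three-membered ring that also holds an oxygen atom, and it carries a methyl group and the isocyano group, joined through N3. In the product the same carbon is joined to C8. C1-N3 breaks and C1-C8 forms, while N3 and C8 stay triply bonded to each other as drawn. The reacting atoms C1, N3 and C8 form a ring of three atoms at the transition state.

From this the forecaster pictured C1 bridging the N3 and C8 atoms sideways, and it thought that C1 would carry some positive character there. The forecaster reasoned that the substitution at C1 should support such a charge. It reasoned further that the ring oxygen would pull electrons away through the bond framework, while its lone pairs could give some back, so that the two effects should about cancel. The barrier was therefore expected to lie somewhat under that of the simplest alkyl case. For the geometry, both partial bonds were expected to be stretched, and the forecaster thought that the forming bond should be the longer one, since a carbon-carbon bond was thought to be intrinsically longer. On the position of the transition state, the forecaster argued that the bridging arrangement should make it central.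

The geometry comes before the energy. At the start, the optimised structure has C1-N3 measuring 1.41 Å at the reactant end of the path, and the saddle point shows C1-N3 measuring 1.85 Å at the transition state. For this breaking bond, the forecast of 1.80 Å for C1-N3 came out 0.05 Å too short, which counts as a hit. The other partial bond appears as C1-C8 measuring 1.81 Å, on its way to C1-C8 measuring 1.46 Å at the product end of the path. The blind forecast of 1.90 Å for C1-C8 at the transition state came out 0.09 Å too long, which counts as a hit.

How far the two bonds have come is a matter of bond orders, and here the charges are IAO charges and the bond orders are of Wiberg's kind, in the IAO basis, at B3LYP-D3(BJ)/def2-SVP. The saddle point has C1-N3 with a bond order of 0.40 at the transition state and C1-C8 with a bond order of 0.49. In terms of progress, C1-N3 has made 61% of its change in bond order, and C1-C8 has made 47% of its change in bond order. On average the two forming and breaking bonds stand at 54% of their change in bond order, with a synchronicity of 0.87 at the transition state. As to where along the path the saddle point lies, the blind forecast that the transition state would be central holds: the transition state is central.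

The height of the climb remains. By convention, energies are given in electronic energy at M06-2X/def2-TZVP//B3LYP-D3(BJ)/def2-SVP in the gas phase, unless something else is named, and a barrier is counted from the minimum at the reactant end of the path. The calculation finds a 38.8 kcal/mol barrier in electronic energy above the minimum at the reactant end of the path at M06-2X/def2-TZVP//B3LYP-D3(BJ)/def2-SVP in the gas phase. Regarding this height, the blind forecast of 37.0 kcal/mol for the barrier in electronic energy above the minimum at the reactant end of the path at M06-2X/def2-TZVP//B3LYP-D3(BJ)/def2-SVP in the gas phase came out 1.8 kcal/mol too low, which counts as a hit.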